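Which bonds have to be broken and which made in `COC[n:8]1[n:5][n:4][c:6](C(=O)OC)[n:9]1>>COC[N-:8][N+:9]#[C:6]C(=O)OC.[N:5]#[N:4]`, with C6-N4, N8-N5, C6-N9 and N5-N4 as the bonds to examine?

As drawn, from left to right, this step is a loss of dinitrogen from a 2-substituted tetrazole to a nitrile imine.

The reactant, `COC[n:8]1[n:5][n:4][c:6](C(=O)OC)[n:9]1`, is a five-membered ring of four nitrogen atoms and one carbon atom, taken in the order N8, N5, N4, C6, N9. It carries no formal charge. Its two substituents stand on reacting atoms: a methoxymethyl group on N8 and a methyl ester group on C6. Two ring bonds have to break, C6-N4 and N8-N5. These two bonds flank the pair N5 and N4, which departs as the second product, `[N:5]#[N:4]`, a neutral molecule in which N5-N4 is a triple bond. The other product, `COC[N-:8][N+:9]#[C:6]C(=O)OC`, is an open chain. In it, C6-N9 is a triple bond, N9 bears a formal positive charge and N8 a formal negative charge. The methyl ester group stands on C6 at the end of that chain, and the methoxymethyl group stands on N8 at the other end. As drawn, no bond has to be made between atoms that were apart in the reactant: N5 and N4 were ring neighbours, and C6 and N9 were ring neighbours too.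

In this class one molecule becomes two; a reaction energy here is the product side's energy less the reactant side's, taken between the separate, relaxed molecules of the two sides; everything here is at B3LYP-D3(BJ)/def2-SVP in the gas phase, the geometries and harmonic frequencies too. For this step the calculation gives a reaction energy of 21.7 kcal/mol in electronic energy and of 16.8 kcal/mol with zero-point energy: its correction is -4.9 kcal/mol. The correction is a change in zero-point energy, the energy that every vibration keeps even at absolute zero: two molecules made from one have fewer vibrations together than the one had. Across all classes, over 8,144 computed steps in which one molecule becomes two (none larger than 24 non-hydrogen atoms), the corrections centre on a median of -3.8 kcal/mol, with four in five between -5.0 kcal/mol and -2.4 kcal/mol; where no class is known, take 3.8 kcal/mol off the electronic reaction energy and keep a margin of 1.4 kcal/mol. Among 274 counted steps of this class the median correction is -5.2 kcal/mol; -5.4 kcal/mol to -4.8 kcal/mol holds four in five; this step lies inside that range. On a further step of the class the estimate of the reaction energy with zero-point energy is its electronic reaction energy less 5.2 kcal/mol, give or take 0.4 kcal/mol (how far that range reaches from its median); neither margin says how accurate a reaction energy is at this level: each measures the spread of the correction. For this step the coarser estimate is 17.9 kcal/mol, the computed value 16.8 kcal/mol: 1.1 kcal/mol away, inside the coarser rule's margin of 1.4 kcal/mol. The class's rule yields 21.7 kcal/mol less 5.2 kcal/mol, that is 16.5 kcal/mol, and leaves 0.3 kcal/mol to the computed 16.8 kcal/mol: inside the class's margin of 0.4 kcal/mol; the nearer estimate is the class's.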